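`O=[C:7]=[CH:1]/[CH:2]=[CH:6]\[CH:3]=[CH:9]/C(F)(F)F`

A: The trifluoromethyl group sits on C9, at one end of the open chain, and C9 also carries a hydrogen. At the other end stands C7, which bears the oxygen and no hydrogen. Between them run C1, C2, C6 and C3, each with one hydrogen.

B: Draw the step for me.

A: Here it is: `O=[C:7]=[CH:1]/[CH:2]=[CH:6]\[CH:3]=[CH:9]/C(F)(F)F>>O=[C:7]1[CH:1]=[CH:2][CH:6]=[CH:3][C@@H:9]1C(F)(F)F`.

B: And what do you call it?

A: The step drawn here, read from left to right, is a six-electron ring closure of a dienylketene to a cyclohexa-2,4-dienone.

B: Which bonds change?

A: C7-C9 forms, and it is the one new bond. No bond breaks. C1-C2 and C6-C3 each rise to a double bond. C7-C1, C2-C6 and C3-C9 each drop to a single bond.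

B: What does that make of the two chain ends?

A: The product has a six-membered ring of carbon atoms, with the oxygen outside it on a ring carbon and the trifluoromethyl group on the neighbouring ring carbon. As drawn, C9 holds C7, C3, the hydrogen and the trifluoromethyl carbon, all by single bonds. C7 keeps its double bond to oxygen and has single bonds to C1 and C9.

B: Then here is what stays open. Where on the path does the transition state lie? How high does it stand? Where does C7-C9 reach the midpoint of its change? Does the path run in one piece or in several?

A: Let us follow it from the reactant end. The atoms to watch are C7 and C9, the two chain ends that are joined in the product. Energies are given in electronic energy at B3LYP-D3(BJ)/def2-SVP in the gas phase, unless something else is named, and a barrier is counted from the minimum at the reactant end of the path. Bond orders are Wiberg bond orders in the IAO basis.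

B: Where do C7 and C9 stand near the start of the stretch in which the bonds change?

A: Look at the gap between them: at 2% of the stretch of the path in which the bonds change the electronic energy at B3LYP-D3(BJ)/def2-SVP in the gas phase is 7.2 kcal/mol above the minimum at the reactant end of the path, with C7-C9 at 2.65 Å (bond order 0.06).

B: Next, the top of the climb. Where is it?

A: The transition state lies at 34% of the stretch of the path in which the bonds change. Judged by how far the bond changes have come, the transition state is early.

B: How high does it stand?

A: The calculation puts the climb at a 12.4 kcal/mol barrier in electronic energy above the minimum at the reactant end of the path at B3LYP-D3(BJ)/def2-SVP in the gas phase, with a 16.8 kcal/mol barrier in electronic energy above the minimum at the reactant end of the path at ωB97M-V/def2-TZVP//B3LYP-D3(BJ)/def2-SVP in the gas phase right beside it.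

B: Does the path break into parts between its two ends?

A: The path runs in one stage.

B: Then look at the new bond itself. Where does C7-C9 reach the midpoint of its change?

A: C7-C9 is half changed at 50% of the stretch of the path in which the bonds change.

B: And what is there to see at the close of the stretch?

A: The ring bond is the thing to look at: at 100% of the stretch of the path in which the bonds change the electronic energy at B3LYP-D3(BJ)/def2-SVP in the gas phase is 20.5 kcal/mol below the minimum at the reactant end of the path, with C7-C9 at 1.63 Å (bond order 0.88). The point at 100% of that stretch is not the path's end: its energy stands 7.8 kcal/mol above the minimum at the product end of the path. The step has a -28.3 kcal/mol reaction energy in electronic energy between the minima at the two ends of the path at B3LYP-D3(BJ)/def2-SVP in the gas phase.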